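The job in `C/[N:9]=[C:3](\C)[O:1][c:6]1cccc(-c2ncco2)c1>>C[N:9]([C:3](C)=[O:1])[c:6]1cccc(-c2ncco2)c1` is to make C6-N9 and break C6-O1, moving the aryl ring from O1 over to N9. This is an isomerisation: one molecule goes in, one comes out, and the drawing holds no reagent. The starting molecule is an aryl imidate. C3 carries a methyl group, a single bond to O1 and a double bond to N9. N9 carries another methyl group, and O1 links C3 to the aromatic ring at C6. O1 and N9 are both bonded to C3, which puts the two ends of the move one atom apart. C6 belongs to a benzene ring, and both ring carbons next to it bear hydrogen. The one other substituent on that benzene ring is an oxazole, meta to C6. The oxazole is a five-membered ring with one nitrogen and one oxygen, and it is joined to the benzene ring through the carbon that lies between those two atoms. Around C3, C3-N9 drops to a single bond and O1-C3 rises to a double bond. The product is a tertiary amide: C3 is now a carbonyl carbon, and N9 now bears C3, its methyl group and the aryl ring.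

This reaction's class has a card (a summary in numbers, counted over reactions of one class), which rests on 36 reactions of our own computing; each is, as drawn, a Chapman rearrangement; without exception they start from an aryl or pyridin-2-yl N-methylimidate, a phenyl acetimidate with an aryl or furyl group on nitrogen, or phenyl N-(3-methoxyphenyl)formimidate, with a second aromatic ring on the imidoyl carbon, on the ring that shifts or on nitrogen. Electronic energies throughout, at ωB97M-V/def2-TZVP//B3LYP-D3(BJ)/def2-SVP in the gas phase; barriers are measured from the minimum at the reactant end of the path. On the card the middle eight tenths of the barriers run from 39.4 kcal/mol to 44.5 kcal/mol, around a median of 41.0 kcal/mol. For a member left out, the estimate by the others' median lies 1.8 kcal/mol from its calculated barrier on the mean; it comes within two kcal/mol for 53% of the members. For this reaction, left out of the count, the card says 41.2 kcal/mol. This reaction's barrier from the calculation itself is 40.7 kcal/mol. The range of eight in ten of the card's barriers has this one inside it. At 0.5 kcal/mol too high, the estimate's miss is smaller than the card's mean error of 1.8 kcal/mol. At the saddle point, for C6-N9 eight of ten of the card's reactions have 1.81 Å to 1.89 Å, the card estimates 1.84 Å, and the calculation gives 1.82 Å; for C6-O1 eight of ten of the card's reactions have 1.69 Å to 1.79 Å, the card estimates 1.71 Å, and the calculation gives 1.70 Å.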